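Exam question: when a sulfine with an isopropyl group on its carbon meets an alkyne with an ethyl ester group on one end, where on the path does the transition state lie, how high is it, and how do the new bonds arise?

The step as drawn is `CC(C)/[CH:1]=[S+:4]/[O-:5].CCOC(=O)[C:6]#[CH:7]>>CCOC(=O)[C:6]1=[CH:7][C@@H:1](C(C)C)[S:4][O:5]1`. At the reactant end the two partners are `CC(C)/[CH:1]=[S+:4]/[O-:5]` and `CCOC(=O)[C:6]#[CH:7]`. In the sulfine, C1 carries the isopropyl group and one hydrogen and is doubly bonded to S4; S4 bears the formal positive charge and is singly bonded to O5, which bears the formal negative charge. In the alkyne, C6 carries the ester group, C7 carries one hydrogen, and the two are triply bonded.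

The step drawn here, read from left to right, is a 1,3-dipolar cycloaddition of a sulfine (a thiocarbonyl oxide) to an alkyne.

As drawn, C1 joins C7, the alkyne end with the hydrogen, and O5 joins C6, the end with the ester group. Two bonds form, C1-C7 and O5-C6. C1-S4 drops to a single bond, and C7-C6 drops to a double bond. The drawn product, `CCOC(=O)[C:6]1=[CH:7][C@@H:1](C(C)C)[S:4][O:5]1`, holds a ring of five atoms, running C6, C7, C1, S4, O5 and back to C6, and carries no formal charges. S4 stays bonded to both C1 and O5 in that ring.

What follows is electronic energy at B3LYP-D3(BJ)/def2-SVP in the gas phase wherever nothing else is named, with each barrier counted from the complex of the two partners. By bond order is meant the Wiberg bond order in the IAO basis, by charge the IAO charge.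

The pairs to look at are C1 with C7 and O5 with C6. At 1% of the stretch of the path in which the bonds change the electronic energy at B3LYP-D3(BJ)/def2-SVP in the gas phase is 8.5 kcal/mol above the complex of the two partners, with C1-C7 at 2.57 Å (bond order 0.07), O5-C6 at 2.69 Å (0.04).

Where does the transition state lie on this path? The transition state comes at 34% of the stretch of the path in which the bonds change. Judged by how far the bond changes have come, the transition state is early.

How high is that saddle point? The climb comes out as a 16.3 kcal/mol barrier in electronic energy above the complex of the two partners at B3LYP-D3(BJ)/def2-SVP in the gas phase. Beside it stands a 23.4 kcal/mol barrier in electronic energy above the complex of the two partners at ωB97M-V/def2-TZVP//B3LYP-D3(BJ)/def2-SVP in the gas phase.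

At the saddle point the atoms to read are again C1, C7, O5 and C6. At 34% of the stretch of the path in which the bonds change the electronic energy at B3LYP-D3(BJ)/def2-SVP in the gas phase is 16.3 kcal/mol above the complex of the two partners, with C1-C7 at 2.06 Å (bond order 0.43), O5-C6 at 2.38 Å (0.21).

At 34% of that stretch the path is not yet at its end: the energy there lies 77.2 kcal/mol above the minimum at the product end of the path. The calculation gives a reaction energy in electronic energy between the minima at the two ends of the path at B3LYP-D3(BJ)/def2-SVP in the gas phase that comes to -60.9 kcal/mol.

Do C1-C7 and O5-C6 change together or one after the other? Along the path O5-C6 lags behind C1-C7. C1-C7 reaches half of its change at 38% of the stretch of the path in which the bonds change, and O5-C6 reaches half of its change at 63% of that stretch. Oxidised sulfur needs a larger basis than def2-SVP. This step's reaction energy is better taken from ωB97M-V/def2-TZVP, which on the same geometries gives -52.5 kcal/mol.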